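A: Two reactions to set side by side: `C[C:10]1=[C:2](O)[N:6](C)[C:11]1=O>>C[N:6]=[C:11]=O.C[C:10]#[C:2]O` and `N/[CH:3]=[CH:8]/[C:12](=[O:9])[OH:13]>>N[C@H:3]([OH:13])[CH:8]=[C:12]=[O:9]`. They share no molecule. I propose to take the first reaction whole, then the second reaction, then both together.

B: Agreed. What goes in at the start?

A: One molecule, `C[C:10]1=[C:2](O)[N:6](C)[C:11]1=O`. It is a ring of four atoms, three carbons and one nitrogen. C11 is a carbonyl carbon, bonded to N6 on one side and to C10 on the other. N6 bears a methyl group. C2 bears a hydroxyl group and C10 a methyl group, and these two carbons are joined by the double bond of the ring.

B: Which bonds of the ring are given up?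

A: Two bonds that lie opposite each other. C11-C10 breaks, and N6-C2 breaks. The other two ring bonds stay: N6 remains with C11, and C2 remains with C10. Nothing is joined that was apart at the start.

B: And what becomes of the two bonds that stay?

A: N6-C11 rises to a double bond. The carbonyl oxygen is still on C11, and the fragment is methyl isocyanate, `C[N:6]=[C:11]=O`. Between C2 and C10 the double bond of the ring is drawn as a triple bond in the product `C[C:10]#[C:2]O`, an alkyne with the hydroxyl group on one carbon and the methyl group on the other.

B: What shape does the transition state have?

A: The reacting atoms form a ring of four atoms there.

B: How high is the barrier, kind of energy by kind of energy?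

A: The level is ωB97M-V/def2-TZVP on geometries from B3LYP-D3(BJ)/def2-SVP in the gas phase throughout; each barrier is counted from the minimum at the reactant end of the path. The frequencies at B3LYP-D3(BJ)/def2-SVP give the zero-point and thermal terms; the temperature is 298.15 K. The barrier of the first reaction, kind by kind, in kcal/mol: 57.6 (electronic energy), 55.0 (with zero-point energy), 55.4 (enthalpy), 54.3 (free energy, harmonic, 1 atm), 54.5 (free energy, low modes after Grimme, 1 M).

B: Now the second reaction. What goes in?

A: Again one molecule, `N/[CH:3]=[CH:8]/[C:12](=[O:9])[OH:13]`. It is an open chain. C12 is the carbon of a carboxylic acid group, with the carbonyl oxygen O9 and the hydroxyl oxygen O13. C12 is bonded to C8, C8 is doubly bonded to C3, and C3 bears an amino group.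

B: What moves?

A: The hydroxyl group, hydrogen included. C12-O13 breaks, and C3-O13 forms. The group leaves the acid carbon and arrives at the carbon that bears the amino group. Along the chain, C8-C3 drops to a single bond, and C12-C8 rises to a double bond. O9 is drawn doubly bonded to C12 on both sides.

B: What is there at the end that was absent at the start?

A: A ketene, `N[C@H:3]([OH:13])[CH:8]=[C:12]=[O:9]`: C8, C12 and O9 stand in a row of two double bonds. C3 now has four different partners, the amino group, the hydroxyl group, a hydrogen and C8, and it is drawn as a stereocentre.

B: And the transition state?

A: C3, C8, C12 and O13 form a ring of four atoms; O9 stands outside it.

B: Its barrier, in the same five kinds?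

A: The barrier of the second reaction, kind by kind, in kcal/mol: 54.6 (electronic energy), 53.2 (with zero-point energy), 52.6 (enthalpy), 54.2 (free energy, harmonic, 1 atm), 54.1 (free energy, low modes after Grimme, 1 M).

B: Set them side by side. Where do they part, and where are they alike?

A: On the count of molecules and on hydrogen, the first reaction turns one molecule into two, the second reaction one into one; in neither is a hydrogen among the atoms whose bonds form or break. The drawings add further points. Each reaction ends with a carbon that holds two double bonds, an isocyanate in one case and a ketene in the other. One starts from a ring and opens it, the other starts from a chain and shifts a group along it. One joins nothing new, the other makes a carbon-oxygen bond while giving one up.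

B: What does zero-point energy do to each barrier?

A: In the calculation, adding zero-point energy moves the first reaction's barrier by -2.6 kcal/mol and the second reaction's by -1.4 kcal/mol: the first reaction's step is the lower by 1.2 kcal/mol.

B: And the step from enthalpy to free energy?

A: From enthalpy to free energy (harmonic, 1 atm) the second reaction's barrier shifts by +1.6 kcal/mol and the first reaction's by -1.1 kcal/mol; 2.7 kcal/mol lies between the two steps, and the higher one is the second reaction's.

B: Where do the two zero-point steps stand among other computed reactions of their sort?

A: For the ring opening, the first reaction's zero-point step, -2.6 kcal/mol, lies between the first and the last tenth of the 1,588 computed reactions in which one molecule ends as more: median -4.2 kcal/mol, first and last tenth -6.1 kcal/mol and -2.3 kcal/mol. For the hydroxyl shift, -1.4 kcal/mol is the second reaction's zero-point step; the 5,363 computed reactions in which one molecule stays one have a median of -2.2 kcal/mol, with the first tenth at -3.9 kcal/mol and the last at -0.9 kcal/mol: it lies between the two tenths.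

B: The fifth kind of energy changes the standard state. What does that change do here?

A: Moving the standard state from 1 atm to 1 M leaves both free-energy barriers as they are: in each reaction one species goes in and one saddle point comes out.

B: How does the gap between the two barriers look at the two ends of the series?

A: Computed, in electronic energy the first reaction's barrier is the higher by 3.0 kcal/mol, in free energy (low modes after Grimme, 1 M) by 0.4 kcal/mol: the gap has shrunk by 2.6 kcal/mol.

B: Which of the two has the lower zero-point step, and how often does it go that way in such pairs?

A: Here the zero-point step is the lower for the reaction whose molecule ends as more, as in 66 of 100 pairs of this kind.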